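`[CH:7]#[N+:1][NH-:4].COC[C:5](COC)=[O:8]`

Start with the ring of five atoms in which the bonds change: C7, N1 and N4 sit on one molecule, C5 and O8 on the other. Here is the step as drawn: `[CH:7]#[N+:1][NH-:4].COC[C:5](COC)=[O:8]>>COC[C:5]1(COC)[NH:4][N:1]=[CH:7][O:8]1`. The step drawn here, read from left to right, is a 1,3-dipolar cycloaddition of a nitrile imine to a carbonyl group. Partner A is `[CH:7]#[N+:1][NH-:4]`, which bears N1, N4 and C7, and partner B is `COC[C:5](=[O:8])COC`, which bears C5 and O8.

Now read the drawing with me. What has to happen? Two new bonds form, C7-O8 and N4-C5, and a ring closes. The carbonyl bond O8-C5 drops to a single bond. C7-N1 is drawn triple on the left and double on the right. What sits on the reacting atoms? C7 carries one hydrogen. N4 also carries one hydrogen and is drawn with a negative formal charge, while N1 is drawn with a positive one. C5 carries two methoxymethyl groups. So you have a bare carbon end on one molecule and a substituted carbonyl carbon on the other.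

That leaves you with some open questions. How close have the atoms come at the saddle point? Which of the two new bonds has come further? Which partner gives electrons? What does the bending of each partner cost?

Take the distances. The optimised saddle point has C7-O8 at 2.19 Å and N4-C5 at 2.07 Å at the transition state. For scale, the same path ends with C7-O8 at 1.37 Å at the product end of the path and N4-C5 at 1.47 Å. To judge progress, you need a convention: the bond orders are of Wiberg's kind, in the IAO basis and the charges are IAO charges, at B3LYP-D3(BJ)/def2-SVP. With that in hand, the bond order of C7-O8 at the transition state, 0.22, is smaller than that of N4-C5, 0.34. C7-O8 has covered 22% of the way to its product bond order at the transition state, and N4-C5 has covered 35% of the way to its product bond order. What about the bonds already present in the drawing? Here you find a bond order of 2.23 for C7-N1, a bond order of 1.55 for O8-C5 and a bond order of 1.38 for N1-N4. So where does this point lie between the two ends? On average the two forming bonds stand at 28% of their change in bond order. The transition state is early, and the path has a single stage.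

Which way do the electrons go? Look at the frontier orbitals: the gap from the HOMO of partner A to the LUMO of partner B at B3LYP-D3(BJ)/def2-SVP, 5.6 eV, is smaller than the gap from the HOMO of partner B to the LUMO of partner A at B3LYP-D3(BJ)/def2-SVP, 5.9 eV.

Now for energies, and here is the convention: the level is M06-2X/def2-TZVP//B3LYP-D3(BJ)/def2-SVP in the gas phase and the energies are given in enthalpy, unless something else is named; a barrier is counted from the complex of the two partners. What does the bending cost? The electronic distortion energy of partner B at B3LYP-D3(BJ)/def2-SVP in the gas phase, 8.2 kcal/mol, is smaller than that of partner A, 16.1 kcal/mol. Against that cost stands an electronic interaction energy of -22.1 kcal/mol between the two distorted partners at the transition state at B3LYP-D3(BJ)/def2-SVP in the gas phase.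

How high is the barrier, then? The calculation gives a barrier in enthalpy above the complex of the two partners at M06-2X/def2-TZVP//B3LYP-D3(BJ)/def2-SVP in the gas phase that comes to 7.9 kcal/mol. And where does the step end? For the whole path you have a reaction energy in enthalpy between the minima at the two ends of the path at M06-2X/def2-TZVP//B3LYP-D3(BJ)/def2-SVP in the gas phase that comes to -51.3 kcal/mol.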